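`Br/[CH:2]=[CH:5]/[CH:7]=[CH2:4].C[C:8](C)=[CH:3]C(=O)C(F)(F)F`

A ring of six atoms, C2, C5, C7, C4, C3 and C8, is where the bonds change in the step `Br/[CH:2]=[CH:5]/[CH:7]=[CH2:4].C[C:8](C)=[CH:3]C(=O)C(F)(F)F>>C[C:8]1(C)[C@@H:2](Br)[CH:5]=[CH:7][CH2:4][C@@H:3]1C(=O)C(F)(F)F`. The bromine-bearing chain supplies C2, C5, C7 and C4, with the bromine on C2 and a methylene end at C4. The other partner supplies C8, which bears two methyl groups, and C3, which bears the trifluoroacetyl group. Two new bonds close the ring: C4-C3 forms, and C2-C8 forms. C3-C8 drops to a single bond, as do C4-C7 and C5-C2, and C7-C5 rises to a double bond. The product is a ring of six carbon atoms with its double bond between C5 and C7. The step drawn here, read from left to right, is a Diels-Alder reaction. The saddle point has the exo shape, with the trifluoroacetyl group as the reference group, and the carbonyl group on C3 is s-cis.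

How high is the barrier of this saddle point? From which starting point is it counted, what happens to it on the same geometries at another level, and what does a continuum solvent do to it? The setting, unless another is named: electronic energy, ωB97M-V/def2-TZVP//B3LYP-D3(BJ)/def2-SVP, the gas phase, with a barrier measured from the separated molecules. In this setting, the calculation finds a barrier of 21.3 kcal/mol above the separated molecules, in electronic energy at ωB97M-V/def2-TZVP//B3LYP-D3(BJ)/def2-SVP in the gas phase. A second starting point is the complex that the two partners form. The same saddle point then has a barrier of 25.0 kcal/mol above the complex of the two partners, in electronic energy at ωB97M-V/def2-TZVP//B3LYP-D3(BJ)/def2-SVP in the gas phase. As for the distance between the two zeros, counted from the complex of the two partners the barrier in electronic energy at B3LYP-D3(BJ)/def2-SVP in the gas phase is 6.5 kcal/mol higher than counted from the separated molecules. Keep basis-set superposition in mind: with a double-zeta basis, partners that sit close use each other's basis functions, so the complex and the saddle point both come out a few kcal/mol too low relative to the separated molecules.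

The next question concerns the level of theory, with the structures held fixed. On the geometries optimised at B3LYP-D3(BJ)/def2-SVP, the saddle point's and those of the minima on both sides, the barrier in electronic energy above the separated molecules in the gas phase comes to 14.2 kcal/mol at B3LYP-D3(BJ)/def2-SVP, 14.1 kcal/mol at B3LYP-D3(BJ)/6-31G(d), 16.6 kcal/mol at PBE0-D3(BJ)/def2-TZVP, 19.2 kcal/mol at ωB97X-D/def2-SVP and 21.3 kcal/mol at ωB97M-V/def2-TZVP. Three of these levels also have a shift set against the geometry's own level. For the first of them, in electronic energy in the gas phase, the change from B3LYP-D3(BJ)/def2-SVP to B3LYP-D3(BJ)/6-31G(d)//B3LYP-D3(BJ)/def2-SVP moves the barrier, counted from the separated molecules, by 0.1 kcal/mol: the two values count as about the same. For the second, in electronic energy in the gas phase, the change from B3LYP-D3(BJ)/def2-SVP to PBE0-D3(BJ)/def2-TZVP//B3LYP-D3(BJ)/def2-SVP raises the barrier, counted from the separated molecules, by 2.4 kcal/mol. For the third, in electronic energy in the gas phase, the change from B3LYP-D3(BJ)/def2-SVP to ωB97X-D/def2-SVP//B3LYP-D3(BJ)/def2-SVP raises the barrier, counted from the separated molecules, by 5.0 kcal/mol.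

Solvent enters last, through two continuum models and two solvents. In the first solvent, at B3LYP-D3(BJ)/def2-SVP, in electronic energy, a conductor-like polarizable continuum model of acetonitrile in place of the gas phase raises the barrier, counted from the separated molecules, by 1.5 kcal/mol. With the other model, at B3LYP-D3(BJ)/def2-SVP, in electronic energy, the SMD (solvation model based on density) continuum model of acetonitrile in place of the gas phase raises the barrier, counted from the separated molecules, by 1.7 kcal/mol. In the second solvent, at B3LYP-D3(BJ)/def2-SVP, in electronic energy, a conductor-like polarizable continuum model of toluene in place of the gas phase moves the barrier, counted from the separated molecules, by 0.8 kcal/mol: the two values count as about the same. With the other model once more, at B3LYP-D3(BJ)/def2-SVP, in electronic energy, the SMD (solvation model based on density) continuum model of toluene in place of the gas phase raises the barrier, counted from the separated molecules, by 1.7 kcal/mol.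

There remains the place where the step leads. The path has a reaction energy of -26.5 kcal/mol between the minima at the two ends of the path, in electronic energy at B3LYP-D3(BJ)/def2-SVP in the gas phase. It also has a reaction energy of -32.0 kcal/mol between the minima at the two ends of the path, in electronic energy at ωB97M-V/def2-TZVP//B3LYP-D3(BJ)/def2-SVP in the gas phase.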